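Start with what the drawing tells you, before any number. Here is the hydroxymethyl member as drawn: `C/[CH:3]=[CH:5]/[CH:1]=[CH:7]/CO.FC(F)[CH:8]=[O:2]>>C[C@H:3]1[CH:5]=[CH:1][C@@H:7](CO)[C@H:8](C(F)F)[O:2]1`. C3 carries a methyl group, C7 carries the hydroxymethyl group, and C8 of the aldehyde carries a difluoromethyl group. C7-C8 forms and C3-O2 forms, so a ring of six closes with O2 in it. Now swap one thing. The other member uses the diene `CO/[CH:7]=[CH:1]/[CH:5]=[CH:3]/C` with the same aldehyde, and there a methoxy group stands on C7 through its oxygen. Where does the change sit? On C7 itself, an atom that takes part in a new bond.

What did a forecaster make of this, looking at the structures alone? The forecaster reasoned, mistakenly, that the oxygen lone pair would push electron density onto C7, when in fact the methoxy group enriches C1 and the far end of the diene, C3. On that mistaken premise, it expected the push to help at the new carbon-carbon bond. The forecaster judged that the hydroxymethyl group would offer no such donation. The forecaster concluded that the methoxy member would have the clearly lower barrier. It guessed a size for the gap as well.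

Unless something else is named, an energy here is an electronic energy at ωB97M-V/def2-TZVP on geometries from B3LYP-D3(BJ)/def2-SVP in the gas phase and a barrier is counted from the separated molecules. The members are compared by their exo transition states, and the endo ones are left out. The blind forecast that the methoxy member would have the lower barrier does not hold: the barrier in electronic energy above the separated molecules at ωB97M-V/def2-TZVP//B3LYP-D3(BJ)/def2-SVP in the gas phase for the hydroxymethyl member, 19.9 kcal/mol, is lower than that for the methoxy member, 22.2 kcal/mol. On the size of that difference, the blind forecast of 4.0 kcal/mol for the gap by which the methoxy member would lie below the other, both barriers taken in electronic energy above the separated molecules at ωB97M-V/def2-TZVP//B3LYP-D3(BJ)/def2-SVP in the gas phase, came out 6.3 kcal/mol too large. What does the change on C7 do, then? Read from one member to the other, the barrier in electronic energy above the separated molecules at ωB97M-V/def2-TZVP//B3LYP-D3(BJ)/def2-SVP in the gas phase of the hydroxymethyl member lies 2.3 kcal/mol below that of the methoxy member.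

Now look at each transition state in turn. By bond order is meant the Wiberg bond order in the IAO basis, by charge the IAO charge, at B3LYP-D3(BJ)/def2-SVP. Where does each stand on its path? The transition state of the hydroxymethyl member is early, and the transition state of the methoxy member is central.

C7 is the carbon whose group you changed, and C7-C8 is the bond it forms. Ask about that bond, and about the atoms of the other new bond. The two members are about the same in the C7-C8 distance, the charge on C3 and the charge on O2, all at the transition state. Spend your attention on what differs. C3-O2 is the other new bond, at the opposite end of the diene. C3-O2 at the transition state of the hydroxymethyl member, 2.05 Å, is longer than that bond at the transition state of the methoxy member, 1.98 Å.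

What sits on C7 itself? The charge on C7 at the transition state of the hydroxymethyl member, -0.18 e, is more negative than that at the transition state of the methoxy member, 0.05 e. And on its partner C8? The charge on C8 at the transition state of the hydroxymethyl member, 0.12 e, is more positive than that at the transition state of the methoxy member, 0.08 e.

Where does the step end? The reaction energy in electronic energy between the separate, relaxed molecules of the two sides at ωB97M-V/def2-TZVP//B3LYP-D3(BJ)/def2-SVP in the gas phase for the methoxy member, -28.3 kcal/mol, is higher than that for the hydroxymethyl member, -34.6 kcal/mol.

Now, does the C3-O2 distance at the transition state go along with the barrier here?

In this pair the lower barrier in electronic energy above the separated molecules at ωB97M-V/def2-TZVP//B3LYP-D3(BJ)/def2-SVP in the gas phase goes with the longer C3-O2 distance at the transition state.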